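At the reactant end of the path the two partners lie side by side with every bond still as drawn. One is `N#C[C:2]#[N+:6][O-:3]`, a chain in which a cyano group is attached to C2, C2 is joined by a triple bond to N6, and N6, formally positive, carries the formally negative O3. The other is `CO/[CH:8]=[CH:7]/C=O`, an alkene in which C8 bears a methoxy group and C7 bears a formyl group. The product is `CO[C@@H:8]1[O:3][N:6]=[C:2](C#N)[C@H:7]1C=O`, a ring of five atoms made up of C2, N6, O3, C8 and C7.

Reading the two sides against each other gives the list of changes. C2-C7 forms and O3-C8 forms, so the ring closes at both ends of the three-atom chain. C2-N6 drops to a double bond. C7-C8 drops to a single bond. The methoxy group remains on C8 and the formyl group on C7, both now ring carbons with defined configuration, and the cyano group remains on C2.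

The drawings leave several matters open. How high is the barrier? Where along the path does the transition state lie? Do the two new bonds change together, or one after the other? Does the path run through in a single stage? These questions call for energies and bond orders, and two conventions have to be fixed at this point. For the energies, barriers are counted from the complex of the two partners; unless something else is named they are given in electronic energy, in the gas phase, at B3LYP-D3(BJ)/def2-SVP. For the bonds, the bond orders are of Wiberg's kind, in the IAO basis.

The place to begin is the very start of the stretch, and the things to look at there are the two gaps across which the ring has to close, one at the carbon end of the chain and one at its oxygen end. In the calculation, 4% into the stretch of the path in which the bonds change, the electronic energy at B3LYP-D3(BJ)/def2-SVP in the gas phase stands at 10.5 kcal/mol above the complex of the two partners; C2-C7 is 2.53 Å long (bond order 0.07), O3-C8 is 2.60 Å long (0.06).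

The next thing to look at is the top of the profile. As to its position, the transition state lies at 25% of the stretch of the path in which the bonds change. By the progress of the bonds, judged by how far the bond changes have come, the transition state is early. The reacting atoms there form a ring of five atoms, with the formyl group in the s-cis arrangement relative to the C7-C8 double bond. The optimised saddle point corresponds to a 14.6 kcal/mol barrier in electronic energy above the complex of the two partners at B3LYP-D3(BJ)/def2-SVP in the gas phase. A single-point refinement on the same geometry yields a 16.3 kcal/mol barrier in electronic energy above the complex of the two partners at ωB97M-V/def2-TZVP//B3LYP-D3(BJ)/def2-SVP in the gas phase.

Beyond the top, the question of sequence can be taken up, and it is best put in terms of where each new bond reaches the midpoint of its own change. On the carbon side, C2-C7 is half changed at 39% of the stretch of the path in which the bonds change. On the oxygen side, O3-C8 is half changed at 60% of that stretch. The analysis of the whole path states that along the path O3-C8 lags behind C2-C7. As to whether this sequence divides the path, the path has a single stage.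

What remains is the product end, where the same two contacts are to be inspected once more, now as members of the closed ring, along with the energy of the system relative to its starting complex. At this end, 99% into the stretch of the path in which the bonds change, the electronic energy at B3LYP-D3(BJ)/def2-SVP in the gas phase stands at 27.2 kcal/mol below the complex of the two partners; C2-C7 is 1.53 Å long (bond order 0.94), O3-C8 is 1.58 Å long (0.79).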